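In `C[N:4](O[C:2](O)=[O:3])[C:6]#N>>C[N:4]1O[C:2]1(O)[O:3][C:6]#N`, the bonds you have to make are N4-C2 and C6-O3, and the bond you have to break is N4-C6. A class means here the same pattern of bonds that form, break or change their order, between the same elements; its members are steps of two public data sets, computed anew.

So what are you looking at on the left? The reactant is a cyanamide: N4 bears a methyl group, the cyano carbon C6 and an oxygen atom. That oxygen leads on to C2, the central carbon of a half ester of carbonic acid. C2 carries a hydroxyl group as well, and O3 is its carbonyl oxygen, joined to it by a double bond.

Where does each new bond come from? Start at N4. It is already linked to C2 through the oxygen between them, and N4-C2 forms as a direct link across that chain. Now take the cyano group. As drawn, it sits on N4 on the left and on O3 on the right, so N4-C6 breaks and C6-O3 forms. C6 keeps its triple bond to the cyano nitrogen throughout. C2-O3 drops to a single bond.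

Which atoms take part at the saddle point? N4, C2, O3 and C6 are the reacting atoms there, and they form a ring of four atoms.

And what do you have on the right? The new feature is a ring of three atoms, made of N4, C2 and the oxygen that linked them. It is an oxaziridine. N4 bears its methyl group in that ring, C2 bears the hydroxyl group and O3, and O3 now bears the cyano group.

Geometries from B3LYP-D3(BJ)/def2-SVP; on them electronic energies in the gas phase, barriers from the minimum at the reactant end of the path. From B3LYP/def2-SVP to B3LYP-D3(BJ)/def2-SVP this step's barrier goes from 82.4 kcal/mol to 81.9 kcal/mol: by -0.5 kcal/mol. The 96 steps of its class computed alike show -0.3 kcal/mol in the median for that change, eight of ten between -1.0 kcal/mol and +0.2 kcal/mol: this step lies inside that span. Between B3LYP/def2-SVP and B3LYP-D3(BJ)/def2-SVP the class's median move is small, -0.3 kcal/mol: on a next step of this class computed alike it is the allowance that counts: 0.7 kcal/mol around the barrier at B3LYP/def2-SVP with the median added, as in eight of ten or more of these steps. On this step itself 82.4 kcal/mol with the median added gives 82.1 kcal/mol, 0.2 kcal/mol from the 81.9 kcal/mol at B3LYP-D3(BJ)/def2-SVP: within that allowance; with nothing added the two barriers lie 0.5 kcal/mol apart; this step is itself among the 96 steps counted.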